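What the forecaster could see: the structures, the bonds that change, the level, the medium and what was being asked. What it could not see: any number from the calculation. The step as drawn: `C[N:2]1[C:1](=O)[CH2:6][C@H:3]1c1cccc(F)c1>>C[N:2]=[C:1]=O.Fc1cccc([CH:3]=[CH2:6])c1`.

Reading the left side, there is a four-membered ring. Its atoms are N2, C1, C6 and C3, in that order around the ring. N2 carries a methyl group. C1 is the carbonyl carbon, C6 is a methylene, and C3 carries one hydrogen and the aryl ring, with the fluorine meta to the point of attachment. On the right side stand two separate molecules. In one, N2 keeps its methyl group and is doubly bonded to C1, which keeps its oxygen. In the other, C3 keeps the aryl ring and is doubly bonded to C6. So C6-C1 and C3-N2 break, while C6-C3 and N2-C1 each rise to a double bond. The step drawn here, read from left to right, is a [2+2] cycloreversion of a beta-lactam to an alkene and an isocyanate.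

Now the forecaster's reasoning. The forecaster reasoned that breaking C3-N2 would put positive character on C3, a benzylic carbon that should be well stabilized. It reasoned that N2 would take up electron density and share it into the adjacent carbonyl. Breaking C6-C1 instead would place charge on a methylene next to the carbonyl, and the forecaster judged that less attractive. The forecaster expected C3-N2 to be far advanced at the transition state, and it expected C6-C1 to be only moderately stretched. The forecaster concluded that one bond largely broken beside one partly broken should make a central transition state. The forecaster thought that the small ring should lower the cost, but it also thought that two strong sigma bonds would be repaid only in part by the forming pi bonds. The forecaster judged the height of the barrier from that balance.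

On to the calculation, beginning with the geometry of the ring. How far apart do the atoms of the two breaking bonds get? The ring starts with C6-C1 measuring 1.54 Å at the reactant end of the path and C3-N2 measuring 1.47 Å. The computed saddle point has C6-C1 measuring 1.68 Å at the transition state. The forecast of 1.90 Å for C6-C1 is 0.22 Å longer than the calculated value. Over on the nitrogen side, the same structure has C3-N2 measuring 2.54 Å. The forecast of 2.20 Å for C3-N2 is 0.34 Å shorter than the calculated value.

Lengths are one view of the saddle point; bond orders and charges are another. By bond order is meant the Wiberg bond order in the IAO basis, by charge the IAO charge, at B3LYP-D3(BJ)/def2-SVP. What happens to the charge on each ring atom? The carbon carrying the aryl ring goes from 0.00 e on C3 at the reactant end of the path to 0.02 e on C3 at the transition state. The methylene end has -0.31 e on C6 at the reactant end of the path and then -0.29 e on C6 at the transition state. For the ring nitrogen the pair is -0.19 e on N2 at the reactant end of the path and -0.40 e on N2 at the transition state. The carbonyl carbon has 0.42 e on C1 at the reactant end of the path and then 0.41 e on C1 at the transition state.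

How far has each bond come? The bond order of C3-N2 at the transition state, 0.16, is smaller than that of C6-C1, 0.67. The two bonds headed for double-bond character show a bond order of 1.23 for C6-C3 at the transition state and a bond order of 1.46 for N2-C1. In terms of progress, C6-C1 stands at 28% of its change in bond order, and C3-N2 stands at 83% of its change in bond order. C3-N2 is further along than C6-C1 at the transition state. The two breaking bonds have made 55% of their change in bond order on average at the transition state, with a synchronicity of 0.50 at the transition state. The blind forecast that the transition state would be central holds: this is a central transition state.

That leaves the energy. What follows is electronic energy at ωB97X-D/def2-TZVP on geometries from B3LYP-D3(BJ)/def2-SVP in the gas phase wherever nothing else is named, with each barrier counted from the reactant at its lowest located minimum. Across the whole step, the calculation gives a reaction energy of 18.4 kcal/mol in electronic energy between the separate, relaxed molecules of the two sides at ωB97X-D/def2-TZVP//B3LYP-D3(BJ)/def2-SVP in the gas phase. And how high is the climb? The step carries a barrier in electronic energy above the reactant at its lowest located minimum at ωB97X-D/def2-TZVP//B3LYP-D3(BJ)/def2-SVP in the gas phase that comes to 54.6 kcal/mol. The blind forecast of 48.0 kcal/mol for the barrier in electronic energy above the reactant at its lowest located minimum at ωB97X-D/def2-TZVP//B3LYP-D3(BJ)/def2-SVP in the gas phase lies 6.6 kcal/mol under the calculated value.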